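In `[H]/N=[CH:5]\[C:3](N)=[C:7](\C)[NH:4]C>>[H]/N=[CH:5]\[NH:4]C.C[C:7]#[C:3]N`, an amino group and the imine carbon C5 sit on C3, and a methyl group and the nitrogen N4 sit on C7. What changes in this step is this: a carbon-nitrogen bond forms, a carbon-carbon bond breaks, a carbon-nitrogen bond breaks and a carbon-carbon double bond becomes a triple bond; the class of this step holds steps that start from one molecule, taken from a public data set and computed anew, that share one pattern of such changes with it. For the class it counts which bonds change and which of them share an atom, nothing else in the molecule; no member has more than 10 non-hydrogen atoms. The reactant is one open chain with no ring, and a double bond joins C3 to C7. N4 carries a methyl group and one hydrogen. C5 carries one hydrogen and a double bond to a nitrogen that bears one hydrogen. N4 and C5 stand on opposite ends of the C3-C7 double bond and share no bond as drawn, with three bonds between them along the chain. C3-C5 breaks and N4-C7 breaks, and the chain parts into two molecules. At the saddle point the reacting atoms N4, C5, C3 and C7 form a ring of four atoms. One product, `[H]/N=[CH:5]\[NH:4]C`, is held by the new N4-C5 bond: C5 now bears two nitrogens, and N4 bears C5, its methyl group and one hydrogen. The other product, `C[C:7]#[C:3]N`, has a triple bond from C3 to C7: C3 now bears the amino group and C7 the methyl group. The geometries come from B3LYP-D3(BJ)/def2-SVP; the barriers, electronic energies in the gas phase, count from the minimum at the reactant end of the path. This step's barrier reads 81.8 kcal/mol at B3LYP/def2-SVP and 81.6 kcal/mol at B3LYP-D3(BJ)/def2-SVP, a move by -0.2 kcal/mol. The class's own record, 56 steps computed alike: a median move of -0.1 kcal/mol, eight of ten from -1.1 kcal/mol to +0.5 kcal/mol: this step lies inside that span. The class's median move is small, -0.1 kcal/mol, so it is the allowance that counts; take the barrier at B3LYP/def2-SVP of a next step computed alike and add the median of its class; the barrier at B3LYP-D3(BJ)/def2-SVP should lie within 1.0 kcal/mol of that: of the steps counted, eight of ten or more bear that out. Left as it stands, this step's 81.8 kcal/mol at B3LYP/def2-SVP lies 0.2 kcal/mol from its barrier at B3LYP-D3(BJ)/def2-SVP; adding the median gives 81.7 kcal/mol and leaves 0.1 kcal/mol: within the allowance. The 56 steps counted include this step.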